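`C=CC[N+:2](=[CH2:6])[O-:9].C1CC1[CH:3]=[CH2:1]>>C=CC[N:2]1[CH2:6][CH2:1][C@@H:3](C2CC2)[O:9]1`

`C=CC[N+:2](=[CH2:6])[O-:9].CC(=O)N[CH:3]=[CH2:1]>>C=CC[N:2]1[CH2:6][CH2:1][C@H:3](NC(C)=O)[O:9]1`

As drawn, from left to right, either reaction is a 1,3-dipolar cycloaddition of a nitrone to an alkene.

One group separates the two reactions: the substituent on C3 of the alkene, an atom that gains a bond. The cyclopropyl member, drawn first, has a cyclopropyl ring there, joined through one ring carbon. The acetamido member, drawn second, has an acetamido group there, joined through its nitrogen, which also carries a hydrogen and an acetyl group. The nitrone partner is identical in both: N2 carries a formal positive charge, an allyl group and a double bond to the methylene carbon C6, and O9 is bonded to N2 with a formal negative charge. The other alkene carbon, C1, is a plain methylene end, next to the carbon with the changed group. Two bonds form in both members, C6-C1 and O9-C3. No bond breaks as drawn; C6-N2 drops to a single bond and C1-C3 drops to a single bond. The bonds inside the changed group and the double bond of the allyl group stay as drawn. Each product is a saturated five-membered ring running N2, C6, C1, C3, O9, with the allyl group on N2 and, on C3 beside O9, the cyclopropyl ring or the acetamido group. C3 is a stereocentre in each drawn product.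

Both members' barriers are counted from the separated molecules; which barrier is the lower is said only for gaps over 1.0 kcal/mol; all barriers here are electronic energies from one level, B3LYP-D3(BJ)/def2-SVP; both media use one set of geometries, optimised in the gas phase. The members are compared by their endo transition states, and the exo ones are left out.

The cyclopropyl member's barrier stands at 7.4 kcal/mol and the acetamido member's at 4.8 kcal/mol in the gas phase; the acetamido member's is the lower by 2.6 kcal/mol.

In a conductor-like polarizable continuum model of toluene one finds a barrier of 9.0 kcal/mol for the cyclopropyl member and of 7.1 kcal/mol for the acetamido member: the two lie 1.9 kcal/mol apart, and the acetamido member has the lower barrier.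

The change from the gas phase to the conductor-like model of toluene moves the cyclopropyl member's barrier by +1.6 kcal/mol and the acetamido member's by +2.3 kcal/mol: the gap (the acetamido member's barrier less the cyclopropyl member's) goes from -2.6 kcal/mol to -1.9 kcal/mol and so moves by 0.7 kcal/mol.

With 348 pairs of 443 reactions of this class counted, a barrier's move has a median size of 1.7 kcal/mol, a gap's move one of 0.3 kcal/mol, and eight of ten gaps move by no more than 0.5 kcal/mol; taken over the 252 pairs whose gap is called in the gas phase: the same order in the conductor-like model of toluene in 236, the other order in none, too close to call in 16; the class's count takes in this pair too.

For a further pair of this class, carry the gap over from the gas phase to the conductor-like model of toluene unchanged and allow 0.5 kcal/mol, which covers eight cases of ten; against a gap's 0.3 kcal/mol, a barrier's own median move is 1.7 kcal/mol: twice as much or more; none of these numbers says how accurate the continuum model is.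

For this pair the gap's move is 0.7 kcal/mol: beyond the 0.5 kcal/mol that covers eight cases of ten; the order of the two holds, with the acetamido member the lower in the gas phase as in the conductor-like model of toluene.

How often such an estimate holds was counted on some computed cases of the class; for further cases it may hold less often.

On the same geometries the more reliable ωB97M-V/def2-TZVP gives gas-phase barriers of 12.8 kcal/mol for the cyclopropyl member and 11.9 kcal/mol for the acetamido member. By those values the two barriers are too close to rank. In toluene, by the same solvent shifts as above, they become 14.4 kcal/mol for the cyclopropyl member and 14.2 kcal/mol for the acetamido member, so there the two barriers are too close to rank.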